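`C[C@]12C[CH2:6][C@H:9](C1)[O:4]2`

Bonds first. C6-H9 forms. C9-H9 breaks. C9-C6 breaks. That is the whole list I can read off the drawing, so I write the step down: `C[C@]12C[CH2:6][C@H:9](C1)[O:4]2>>C[C@]1(C[CH3:6])C[C-:9]=[O+:4]1`.

I start from `C[C@]12C[CH2:6][C@H:9](C1)[O:4]2`. It is a bicycle. O4 bridges C9 and the carbon that bears the methyl group. C9 carries H9 and is bonded to C6. C6 is a methylene group.

Now I move the atoms. H9 leaves C9 and lands on C6. In the same step C6 lets go of C9. C6 then holds three hydrogens, so it is the methyl end of an ethyl group. The ethyl group hangs on the carbon that already bears a methyl group.

What remains of the rings? I count four atoms: O4, C9, a methylene carbon and the carbon with the two alkyl groups. That gives `C[C@]1(C[CH3:6])C[C-:9]=[O+:4]1`. C9 has no hydrogen there. It is drawn with a negative formal charge, O4 with a positive one, and C9-O4 rises to a double bond.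

At the saddle point the reacting atoms C9, H9 and C6 form a ring of three atoms. I commit to that picture.

Now the questions. How high is the barrier of this step? How does that number move when I change the level and keep the structures? I need a convention before any energy: unless something else is named, an energy here is an electronic energy at B3LYP-D3(BJ)/def2-SVP in the gas phase, and a barrier is counted from the minimum at the reactant end of the path.

I begin at the geometry's own level, where the calculation gives a 70.4 kcal/mol barrier in electronic energy above the minimum at the reactant end of the path at B3LYP-D3(BJ)/def2-SVP in the gas phase. For the reaction energy it gives a reaction energy of 44.2 kcal/mol in electronic energy between the minima at the two ends of the path at B3LYP-D3(BJ)/def2-SVP in the gas phase.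

What does the dispersion term do here? The calculation finds that at B3LYP-D3(BJ)/def2-SVP, in electronic energy, the D3(BJ) dispersion term moves the barrier, counted from the minimum at the reactant end of the path, by 0.4 kcal/mol, which counts as about the same.

Next functional, next basis set. Here going from B3LYP-D3(BJ)/def2-SVP to M06-2X/def2-TZVP//B3LYP-D3(BJ)/def2-SVP, in electronic energy in the gas phase, raises the barrier, counted from the minimum at the reactant end of the path, by 5.8 kcal/mol. On the two ends the calculation gives a reaction energy of 45.8 kcal/mol in electronic energy between the minima at the two ends of the path at M06-2X/def2-TZVP//B3LYP-D3(BJ)/def2-SVP in the gas phase.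

One functional is left. Here going from B3LYP-D3(BJ)/def2-SVP to ωB97M-V/def2-TZVP//B3LYP-D3(BJ)/def2-SVP, in electronic energy in the gas phase, raises the barrier, counted from the minimum at the reactant end of the path, by 5.6 kcal/mol. For the ends it gives a reaction energy of 44.6 kcal/mol in electronic energy between the minima at the two ends of the path at ωB97M-V/def2-TZVP//B3LYP-D3(BJ)/def2-SVP in the gas phase.

I put the four barriers side by side: with the saddle point and the minima on both sides kept as optimised at B3LYP-D3(BJ)/def2-SVP, the barrier in electronic energy above the minimum at the reactant end of the path in the gas phase comes to 70.8 kcal/mol at B3LYP/def2-SVP, 76.2 kcal/mol at M06-2X/def2-TZVP, 76.0 kcal/mol at ωB97M-V/def2-TZVP and 70.4 kcal/mol at B3LYP-D3(BJ)/def2-SVP.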